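`CC(C)/[CH:2]=[S+:1]/[O-:8].c1csc([CH:5]=[CH2:9])n1>>CC(C)[C@H:2]1[S:1][O:8][CH2:9][C@@H:5]1c1nccs1`

`CC(C)/[CH:2]=[S+:1]/[O-:8].C[CH:5]=[CH2:9]>>CC(C)[C@H:2]1[S:1][O:8][CH2:9][C@@H:5]1C`

The pair shown is made of two reactions of a single class: from left to right as drawn, a 1,3-dipolar cycloaddition of a sulfine (a thiocarbonyl oxide) to an alkene each time.

Common to the thiazol-2-yl member and the methyl member: the left-hand side holds the same sulfine, with an isopropyl group on C2, C2 doubly bonded to S1, and O8 on S1. S1 is drawn with a positive charge, O8 with a negative one. The partner in each case is an alkene, C5 doubly bonded to C9, with C9 a bare methylene end. The right-hand side of each is one neutral molecule, a five-membered ring running C2, S1, O8, C9, C5 and back to C2. Two new bonds stand there that the left-hand side lacks: C2-C5 forms and O8-C9 forms. C2-S1 drops to a single bond, and C5-C9 drops to a single bond. The formal charges on S1 and O8 are gone. The one group that changes is the one on C5: a thiazol-2-yl ring in the thiazol-2-yl member, a methyl group in the methyl member. On the left-hand side it sits directly on C5, an alkene carbon and one of the atoms whose bonds change. On the right-hand side it sits on that same atom, now a ring carbon bonded to C2 and C9.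

Reaction energies are ranked with their signs, the more negative being the lower, and not ranked at 1.0 kcal/mol or less apart; the four numbers rest on the structures optimised at B3LYP-D3(BJ)/def2-SVP; the four reaction energies are electronic energies, computed for the gas phase; both reaction energies are defined alike: the difference between the separate, relaxed molecules of the two sides, with the left-hand side subtracted. Taken at B3LYP-D3(BJ)/def2-SVP, the reaction energy is -42.3 kcal/mol in the thiazol-2-yl member's case and -43.9 kcal/mol in the methyl member's; the difference comes to 1.6 kcal/mol, and the lower value belongs to the methyl member. At ωB97M-V/def2-TZVP, -34.2 kcal/mol is computed as the reaction energy of the thiazol-2-yl member, -35.3 kcal/mol as that of the methyl member; the two differ by 1.1 kcal/mol, with the methyl member the lower. Run the methyl member's reaction forwards and the thiazol-2-yl member's backwards, on paper: the energy of that exchange is the methyl member's reaction energy less the thiazol-2-yl member's. Between B3LYP-D3(BJ)/def2-SVP and ωB97M-V/def2-TZVP the shifts in reaction energy are +8.1 kcal/mol for the thiazol-2-yl member, +8.6 kcal/mol for the methyl member; that takes the difference from -1.6 kcal/mol to -1.1 kcal/mol: a change of 0.5 kcal/mol. The count for this class covers 480 pairs built from 376 reactions: by size, reaction energies shift by 8.2 kcal/mol in the median and differences change by 0.8 kcal/mol; eight in ten differences change by no more than 1.7 kcal/mol; a lower member is named at B3LYP-D3(BJ)/def2-SVP in 374 pairs; at ωB97M-V/def2-TZVP that member stays lower in 318, gives way in 3, and the call is too close in 53; that count includes this pair. If a further pair from the class is to be judged, carry the difference at B3LYP-D3(BJ)/def2-SVP over unchanged; eight times out of ten the difference at ωB97M-V/def2-TZVP lies within 1.7 kcal/mol of that; the ranking is kept in 318 of 374 ranked pairs; single reaction energies are shifted at least twice as much, 8.2 kcal/mol against 0.8 kcal/mol in the median; the accuracy of either level is not what these counts test. This pair's own difference changes by 0.5 kcal/mol between the two settings, within the rule's 1.7 kcal/mol; the methyl member stays the lower member, at B3LYP-D3(BJ)/def2-SVP and at ωB97M-V/def2-TZVP.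

How often such an estimate holds was counted on some computed cases of the class; for further cases it may hold less often.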